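The bonds to be made and broken in `CS[C:6](=[S:1])[O:9][c:3]1ccccc1C(F)(F)F>>CS[C:6]([S:1][c:3]1ccccc1C(F)(F)F)=[O:9]` are C3-S1, which forms, and C3-O9, which breaks. The step drawn here, read from left to right, is a 1,3 shift of an aryl group from oxygen to sulfur in O-aryl thiono compounds. The reactant, `CS[C:6](=[S:1])[O:9][c:3]1ccccc1C(F)(F)F`, is built around C6. That carbon has three neighbours: S1 through a double bond, O9 through a single bond, and the sulfur of a methylsulfanyl group through a single bond. O9 is a bridge with two neighbours, C6 on one side and C3 on the other. C3 belongs to a six-membered benzene ring and carries O9 as its one substituent. The ring carbon next to C3 carries the trifluoromethyl group, which places that group ortho to O9, and each of the other four ring carbons carries a hydrogen. S1 is terminal in the reactant, with C6 as its one neighbour. O9 and S1 both stand on C6, one atom apart, and these two atoms are the start and the end of the shift. In the product, `CS[C:6](=[O:9])[S:1][c:3]1ccccc1C(F)(F)F`, the new C3-S1 bond makes S1 the link between C6 and the ring, and O9 is the terminal atom on C6. C6-S1 drops to a single bond and O9-C6 rises to a double bond, which makes C6 a carbonyl carbon flanked by two sulfur atoms. The geometries come from B3LYP-D3(BJ)/def2-SVP; the barriers, electronic energies in the gas phase, count from the reactant at its lowest located minimum. This step's barrier reads 40.2 kcal/mol at B3LYP-D3(BJ)/def2-SVP and 37.7 kcal/mol at B3LYP-D3(BJ)/def2-TZVP, a move by -2.5 kcal/mol. The moves of 253 steps computed alike in its class have the median -2.3 kcal/mol; eight of ten of those steps lie between -2.5 kcal/mol and -1.9 kcal/mol: this step lies at the lower edge of that span. What carries over to a next step computed alike is the barrier at B3LYP-D3(BJ)/def2-SVP plus the class's median, with an allowance of 0.4 kcal/mol, as an estimate of the barrier at B3LYP-D3(BJ)/def2-TZVP: for eight of ten or more of the counted steps the allowance was enough. This step's own barriers, 40.2 kcal/mol at B3LYP-D3(BJ)/def2-SVP and 37.7 kcal/mol at B3LYP-D3(BJ)/def2-TZVP, differ by 2.5 kcal/mol; adding the median gives 37.9 kcal/mol and leaves 0.2 kcal/mol: within the allowance. This step is one of the 253 steps counted.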